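Read off the drawing `CC[C:9]#[N+:2][O-:5].CO[C:6]#[CH:7]>>CC[c:9]1[n:2][o:5][c:6](OC)[cH:7]1`, an ethyl group sits on C9, the carbon end of a three-atom chain. C9 is joined by a triple bond to N2, which bears a formal positive charge, and N2 holds O5, which bears a formal negative charge. The second molecule is methoxyacetylene: a triple bond C7-C6 with a methoxy group on C6 and a lone hydrogen on C7. The two molecules join at both ends of the chain. C9-C7 forms, tying the carbon with the ethyl group to the carbon with the hydrogen, and O5-C6 forms, tying the oxygen end of the chain to the carbon with the methoxy group. C9-N2 and C7-C6, triple in the reactants, become double bonds. The product is a ring of five atoms with no formal charge left on N2 or O5.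

For this reaction's class there is a card (a summary in numbers, counted over reactions of one class), made from 42 reactions that we computed ourselves; as drawn, each is a 1,3-dipolar cycloaddition of a nitrile oxide to an alkyne; these reactions all pair a nitrile oxide with a terminal alkyne; for each the path counted is the one that bonds the substituted carbon of the alkyne to the oxygen end of the dipole. Energies are electronic energies at ωB97M-V/def2-TZVP//B3LYP-D3(BJ)/def2-SVP in the gas phase; a barrier counts from the separated molecules. 11.2 kcal/mol is the card's median barrier, and 8.6 kcal/mol to 14.7 kcal/mol holds eight of ten of its barriers. The card checks itself: one member is left out and estimated by the median of the rest, and so each in turn; the mean miss is 2.3 kcal/mol, and for 50% of the members the estimate comes within two kcal/mol. Made without this reaction, the estimate is 11.1 kcal/mol. The calculation on this reaction itself puts the barrier at 13.6 kcal/mol. Of the card's barriers eight in ten fill a range, and this one lies inside it. At 2.5 kcal/mol too low, the estimate's miss is about as large as the card's mean error of 2.3 kcal/mol. At the saddle point, in eight of ten of the card's reactions C9-C7 measures between 2.10 Å and 2.21 Å; the card's estimate is 2.16 Å, the calculated length 2.16 Å; in eight of ten of the card's reactions O5-C6 measures between 2.39 Å and 3.02 Å; the card's estimate is 2.68 Å, the calculated length 2.68 Å.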